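`c1cc(C2OCCO2)c[n:3]c1.C[C:7](=[O:4])[O:1][OH:9]`

N3 is the ring nitrogen of a pyridine, with a ring carbon on each side, and a five-membered cyclic acetal with its two oxygens hangs on the ring carbon next but one to N3. In the other molecule, O9 carries H9 and is joined to O1, while O1 sits on C7. C7 also carries the double-bonded O4 and a methyl group. The reaction as drawn is `c1cc(C2OCCO2)c[n:3]c1.C[C:7](=[O:4])[O:1][OH:9]>>c1cc(C2OCCO2)c[n+:3]([O-:9])c1.C[C:7]([OH:4])=[O:1]`.

As drawn, from left to right, this step is an oxidation of a pyridine at nitrogen to its N-oxide by a peracid.

N3-O9 forms and H9-O4 forms, while O9-H9 and O9-O1 break. C7-O4 drops to a single bond and O1-C7 rises to a double bond.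

The forecaster expected N3 to attack O9 along the axis of the oxygen-oxygen bond, while H9 would slide across to O4. The forecaster pictured all of this as one concerted motion. It reasoned that breaking a weak oxygen-oxygen bond should ease the climb. The forecaster thought the acetal would make N3 slightly less nucleophilic and would add slightly to the barrier. The forecaster reasoned that trading the oxygen-oxygen bond for a nitrogen-oxygen bond would release energy, and it thought that forming the carboxylic acid should release still more.

To put numbers on the step: the level is ωB97M-V/def2-TZVP//B3LYP-D3(BJ)/def2-SVP in the gas phase and the energies are given in electronic energy, unless something else is named; a barrier is counted from the separated molecules. The calculation finds a barrier in electronic energy above the separated molecules at ωB97M-V/def2-TZVP//B3LYP-D3(BJ)/def2-SVP in the gas phase that comes to 22.0 kcal/mol. On the height of the climb, the blind forecast of 18.0 kcal/mol for the barrier in electronic energy above the separated molecules at ωB97M-V/def2-TZVP//B3LYP-D3(BJ)/def2-SVP in the gas phase came out 4.0 kcal/mol too low.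

That bare figure leaves out the vibrations of the molecules. Zero-point energy is the vibrational energy a molecule keeps even at absolute zero. With that term included, the step has a barrier in electronic energy with zero-point energy above the separated molecules at ωB97M-V/def2-TZVP//B3LYP-D3(BJ)/def2-SVP in the gas phase that comes to 21.8 kcal/mol. Going from electronic energy to electronic energy with zero-point energy at B3LYP-D3(BJ)/def2-SVP in the gas phase moves the barrier, counted from the separated molecules, by 0.2 kcal/mol, which counts as about the same.

Enthalpy then gives a barrier in enthalpy above the separated molecules at ωB97M-V/def2-TZVP//B3LYP-D3(BJ)/def2-SVP in the gas phase that comes to 21.9 kcal/mol. Going from electronic energy to enthalpy at B3LYP-D3(BJ)/def2-SVP in the gas phase moves the barrier, counted from the separated molecules, by 0.1 kcal/mol, which counts as about the same.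

Free energy comes next, with a barrier in free energy (harmonic, 1 atm) above the separated molecules at ωB97M-V/def2-TZVP//B3LYP-D3(BJ)/def2-SVP in the gas phase that comes to 31.7 kcal/mol. Going from electronic energy to free energy (harmonic, 1 atm) at B3LYP-D3(BJ)/def2-SVP in the gas phase raises the barrier, counted from the separated molecules, by 9.7 kcal/mol. Handling the low modes separately gives a barrier in free energy (low modes after Grimme, 1 atm) above the separated molecules at ωB97M-V/def2-TZVP//B3LYP-D3(BJ)/def2-SVP in the gas phase that comes to 33.9 kcal/mol. For the other standard state the calculation has a barrier in free energy (harmonic, 1 M) above the separated molecules at ωB97M-V/def2-TZVP//B3LYP-D3(BJ)/def2-SVP in the gas phase that comes to 29.8 kcal/mol, and its low-mode partner is a barrier in free energy (low modes after Grimme, 1 M) above the separated molecules at ωB97M-V/def2-TZVP//B3LYP-D3(BJ)/def2-SVP in the gas phase that comes to 32.0 kcal/mol.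

Now keep the structures and swap the method. Keeping the structures of the saddle point and of the minima on both sides as B3LYP-D3(BJ)/def2-SVP gave them, the barrier in electronic energy above the separated molecules in the gas phase is 11.7 kcal/mol at B3LYP-D3(BJ)/def2-SVP, 16.8 kcal/mol at PBE0-D3(BJ)/def2-TZVP, 20.1 kcal/mol at ωB97X-D/def2-SVP and 22.0 kcal/mol at ωB97M-V/def2-TZVP. For a chemist comparing the methods one pair at a time, set against B3LYP-D3(BJ)/def2-SVP, PBE0-D3(BJ)/def2-TZVP//B3LYP-D3(BJ)/def2-SVP raises the barrier, counted from the separated molecules, by 5.1 kcal/mol, both in electronic energy in the gas phase. In the second pairing, set against B3LYP-D3(BJ)/def2-SVP, ωB97X-D/def2-SVP//B3LYP-D3(BJ)/def2-SVP raises the barrier, counted from the separated molecules, by 8.4 kcal/mol, both in electronic energy in the gas phase.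

That leaves the far side of the saddle point, where the N-oxide and acetic acid stand. The path ends at a reaction energy in electronic energy between the minima at the two ends of the path at ωB97M-V/def2-TZVP//B3LYP-D3(BJ)/def2-SVP in the gas phase that comes to -26.3 kcal/mol. The geometry method reports a reaction energy in electronic energy between the minima at the two ends of the path at B3LYP-D3(BJ)/def2-SVP in the gas phase that comes to -27.9 kcal/mol. The two sides show a reaction energy in electronic energy between the separate, relaxed molecules of the two sides at ωB97M-V/def2-TZVP//B3LYP-D3(BJ)/def2-SVP in the gas phase that comes to -22.0 kcal/mol. The blind forecast of -40.0 kcal/mol for the reaction energy in electronic energy between the separate, relaxed molecules of the two sides at ωB97M-V/def2-TZVP//B3LYP-D3(BJ)/def2-SVP in the gas phase came out 18.0 kcal/mol too low.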